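Which bonds change in each of the two reactions below, and how do the two stand side by side in the calculation?

As drawn, `CC(C)(N)[N:10]=[C:12]=O.[CH4:3]>>CC(C)(N)[NH:10][C:12](=O)[CH3:3]` is the first reaction and `C[N:4]=[O:1].[H]/N=[CH:5]/[O:11]C>>[H]/N=[CH:5]/[O:1][N:4](C)[O:11]C` is the second reaction.

The first reaction starts from an isocyanate, `CC(C)(N)[N:10]=[C:12]=O`, and methane, `[CH4:3]`. In the isocyanate the nitrogen N10 stands on a carbon that bears two methyl groups and an amino group. N10 is doubly bonded to C12, and C12 is doubly bonded to an oxygen: these atoms make up the isocyanate group. Methane offers C3 with four hydrogens, and one of them is called H3 here. C3-H3 breaks and N10-H3 forms, and H3 passes from carbon to nitrogen in this way. C3-C12 forms, and the carbon of methane becomes a methyl group on C12. N10-C12 drops to a single bond. The oxygen on C12 keeps its double bond, and the carbon with the two methyl groups and the amino group stays out of the change. At the transition state the reacting atoms C3, H3, N10 and C12 form a ring of four atoms. What stands at the end and was absent at the start is an amide group: C12 carries the new methyl group, the oxygen and N10, and N10 carries the former H3. The isocyanate group is gone, and methane with it.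

All barriers here stand at ωB97M-V/def2-TZVP on geometries from B3LYP-D3(BJ)/def2-SVP in the gas phase; each barrier is counted from the separated molecules. Zero-point and thermal terms come from a frequency calculation at B3LYP-D3(BJ)/def2-SVP, at 298.15 K. The first reaction's barrier in kcal/mol: electronic energy 68.9; with zero-point energy 67.2; enthalpy 66.1; free energy (harmonic, 1 atm) 76.9; free energy (low modes after Grimme, 1 M) 74.9.

The second reaction starts from nitrosomethane, `C[N:4]=[O:1]`, and methyl formimidate, `[H]/N=[CH:5]/[O:11]C`. Nitrosomethane has a methyl group on N4, and N4 is doubly bonded to O1. In the imidate, C5 bears a hydrogen, a double bond to a nitrogen with a hydrogen of its own, and a single bond to O11. O11 carries a methyl group. O11-N4 forms and C5-O1 forms, while C5-O11 breaks. N4-O1 drops to a single bond. The methoxy group, with O11 at its head, passes from C5 to N4, and O1 takes its place on C5. At the transition state the reacting atoms O1, N4, O11 and C5 form a ring of four atoms. At the end N4 holds three single bonds, to its methyl group, to O1 and to O11, and the double bond to oxygen that it had at the start is gone. C5 keeps its hydrogen and its double bond to nitrogen, and that nitrogen keeps its hydrogen. The new chain runs from C5 through O1 and N4 to O11, with a methyl group at its far end.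

The second reaction's barrier in kcal/mol: electronic energy 67.5; with zero-point energy 67.7; enthalpy 66.9; free energy (harmonic, 1 atm) 80.0; free energy (low modes after Grimme, 1 M) 78.2.

At 298.15 K a move of the standard state from 1 atm to 1 M takes 1.9 kcal/mol (RT ln 24.46) off both free-energy barriers: two molecules become one saddle point in each reaction. What is left of the last step once the standard state is set aside, about -0.2 in the first reaction and about +0.1 kcal/mol in the second, is the low modes' treatment after Grimme.

The drawings of the two reactions share a frame. In each, two bonds form and one bond breaks, a double bond drops to a single bond, and the reacting atoms close a ring of four atoms at the transition state. No ring is drawn in any of the molecules, at the start or at the end. The atoms in those rings are another matter. The first reaction has two carbons, a nitrogen and a hydrogen among its reacting atoms, while the second reaction has a carbon, a nitrogen and two oxygens. What travels differs too: a lone hydrogen in the first reaction, a whole methoxy group in the second reaction. The first reaction builds a carbon-carbon bond and ends in an amide group, and the second reaction builds a bond between oxygen and nitrogen and ends with two oxygens on one nitrogen.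

Side by side in the drawings, one or more of the bonds that form or break in the first reaction end at a hydrogen atom, in the second reaction none does; both start from two molecules and end as one; the two are paired because their electronic barriers lie within 5.0 kcal/mol, their heavy atoms within three, they share no molecule and are not of one class. In electronic energy the first reaction's barrier is the higher by 1.4 kcal/mol; in free energy (low modes after Grimme, 1 M) the second reaction's is, by 3.3 kcal/mol: the order has turned round. Zero-point energy gives -1.9, the step to enthalpy -0.3, the step to free energy -2.3 and the last step -0.2 kcal/mol to the first reaction's barrier less the second's; a plus raises the first reaction's barrier against the second's. No other step moves the gap as far as the step to free energy does; among pairs of this kind (a hydrogen at the changing bonds in one reaction alone; both from two molecules to one) chosen as this one is, computed alike, in which one step leads at all, it is that step in 42 of every 100. Going from enthalpy to free energy (harmonic, 1 atm) moves the second reaction's barrier by +13.1 and the first reaction's by +10.8 kcal/mol: the second reaction's step is the higher by 2.3 kcal/mol. Of the first reaction's step of +10.8 kcal/mol from enthalpy to free energy (harmonic, 1 atm), translation gives +10.1, rotation +2.7, the vibrations -2.0 kcal/mol. The second reaction's step from enthalpy to free energy (harmonic, 1 atm), +13.1 kcal/mol, by its parts: +10.6 from translation, +5.3 from rotation, -2.8 kcal/mol from vibrations. The gap between the two steps comes from the motion of whole molecules (translation and rotation), 3.1 kcal/mol; 0.8 kcal/mol of it is taken back by the vibrations; in 82 of 100 pairs of this kind in which this step leads the larger of the two differences comes from the motion of whole molecules. In this pair, as in 67 of 100 of its kind, the lower zero-point step is that of the reaction with a hydrogen among the atoms whose bonds form or break; here every pair of the kind is counted, whichever step leads, and only the two zero-point steps are compared.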